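The molecule `Cl[C:8]#[N+:7][N-:2]c1ccccc1` is a nitrile imine: chlorine sits on its carbon end, C8, a phenyl ring sits on its nitrogen end, N2, and N7 lies between them with the positive formal charge. Its partner, `Cl[C:4]#[CH:1]`, is an alkyne with two different ends: C4 bears chlorine and C1 bears hydrogen. The dipole can therefore add across the alkyne in two orientations, and each one closes a ring of five atoms. The first orientation is `Cl[C:8]#[N+:7][N-:2]c1ccccc1.Cl[C:4]#[CH:1]>>Cl[c:8]1[n:7][n:2](-c2ccccc2)[c:4](Cl)[cH:1]1`. Here C8-C1 forms and N2-C4 forms, which places the substituted alkyne carbon at nitrogen and gives `Clc1cc(Cl)n(-c2ccccc2)n1`. This is the substituted carbon at nitrogen path. The second orientation is `Cl[C:8]#[N+:7][N-:2]c1ccccc1.Cl[C:4]#[CH:1]>>Cl[c:8]1[n:7][n:2](-c2ccccc2)[cH:1][c:4]1Cl`. Here C8-C4 forms and N2-C1 forms, which places the substituted alkyne carbon beside C8 and gives `Clc1cn(-c2ccccc2)nc1Cl`. This is the substituted carbon at carbon path.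

From the structures one would expect the choice to depend on orbital coefficients and on the contacts at the forming bonds. The forecaster reasoned that the dipole should have its largest occupied-orbital coefficient on C8. The forecaster reasoned that lone-pair donation from the chlorine on C4 should polarise the alkyne toward C1, and that C1 would carry the larger coefficient in the empty orbital; the latter is probably mistaken, since such donation favours C1 in the occupied orbital and C4 in the empty one. The forecaster expected that C8 would pair best with C1. The forecaster argued that joining C8 to C4 would bring two chlorine atoms into close contact. The chlorine on C4 would otherwise stand beside the phenyl ring on N2, and the forecaster judged that cost to be smaller. The forecaster judged that the substituted carbon at nitrogen path would have the lower barrier.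

The setting, unless another is named: electronic energy, ωB97M-V/def2-TZVP//B3LYP-D3(BJ)/def2-SVP, the gas phase, with a barrier measured from the separated molecules. The blind forecast that the substituted carbon at nitrogen path would have the lower barrier does not hold: the barrier in electronic energy above the separated molecules at ωB97M-V/def2-TZVP//B3LYP-D3(BJ)/def2-SVP in the gas phase on the substituted carbon at nitrogen path, 5.8 kcal/mol, and that on the substituted carbon at carbon path, 6.6 kcal/mol, are about the same. On the size of the gap, the barrier in electronic energy above the separated molecules at ωB97M-V/def2-TZVP//B3LYP-D3(BJ)/def2-SVP in the gas phase of the substituted carbon at carbon path and that of the substituted carbon at nitrogen path lie 0.8 kcal/mol apart, which counts as about the same. The substituted carbon at nitrogen path and the substituted carbon at carbon path lie too close to name a winner.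

The next question concerns the structures at the saddle points, where in each case the reacting atoms form a ring of five atoms. Charges are IAO charges and bond orders are Wiberg bond orders in the IAO basis, at B3LYP-D3(BJ)/def2-SVP. The transition state is early in both paths. Within the ring, at the transition state of the substituted carbon at nitrogen path, C8-C1 and N2-C4 are about equally far along; at the transition state of the substituted carbon at carbon path, C8-C4 and N2-C1 are about equally far along. The two paths are about the same in the mean share of their change in bond order that the two forming bonds have made, the charge on C8 and the charge on N2, all at the transition state. The balance between the two forming bonds has its own measure: the synchronicity at the transition state of the substituted carbon at nitrogen path, 0.81, is smaller than that at the transition state of the substituted carbon at carbon path, 0.87.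

The alkyne carbons carry charges as well. The substituted carbon at nitrogen path shows C1 with a charge of -0.23 e at the transition state of the substituted carbon at nitrogen path and C4 with a charge of -0.11 e. The substituted carbon at carbon path shows C1 with a charge of -0.22 e at the transition state of the substituted carbon at carbon path and C4 with a charge of -0.11 e.

The two ring products come next: the reaction energy in electronic energy between the separate, relaxed molecules of the two sides at ωB97M-V/def2-TZVP//B3LYP-D3(BJ)/def2-SVP in the gas phase on the substituted carbon at nitrogen path, -119.9 kcal/mol, and that on the substituted carbon at carbon path, -120.5 kcal/mol, are about the same. The method of the geometries themselves supplies one further comparison: the barrier in electronic energy above the separated molecules at B3LYP-D3(BJ)/def2-SVP in the gas phase on the substituted carbon at nitrogen path, 1.6 kcal/mol, is lower than that on the substituted carbon at carbon path, 3.0 kcal/mol.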